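Seeing the structures, the forecaster pictured the lone pair on sulfur as the thing that would attack. The step as drawn is `C[S:2](C)=O.COc1ccc([C:4](=[O:1])[O:9][OH:3])cc1>>C[S:2](C)(=O)=[O:3].COc1ccc([C:4]([OH:1])=[O:9])cc1`. The step drawn here, read from left to right, is an oxidation of a sulfoxide to a sulfone by a peracid. Partner A is `C[S:2](C)=O`, which bears S2, and partner B is `COc1ccc([C:4](=[O:1])[O:9][OH:3])cc1`, which bears O1, O3, C4, H3 and O9. In partner B the chain runs from C4 through O9 and O3 to H3, and C4 also carries O1 as its carbonyl oxygen. The ring of partner B carries a methoxy group para to C4. As drawn, S2-O3 and H3-O1 form, while O3-H3 and O3-O9 break.

The forecaster reasoned that S2 would come in on O3 along the line of the weak O3-O9 bond. It reasoned that this bond would lengthen and go as S2 closed in, and it pictured H3 crossing to O1 in the same event. The forecaster judged that a sulfoxide sulfur would be a poorer nucleophile than a sulfide sulfur because it already had an oxygen on it. It argued that the methoxy group would make the leaving carboxylate fragment a little less willing to depart, which would raise the barrier a little. The forecaster assumed that the lack of a solvent would leave the barrier on the higher side too. From these points the forecaster inferred a single figure for the barrier. The forecaster pictured S2-O3 as still stretched at the saddle point, and it expected O3-H3 to be only slightly stretched because the proton should move late. Bond making and bond breaking should each be partway along, so the forecaster called the transition state central.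

Now the height of the climb. The level is M06-2X/def2-TZVP//B3LYP-D3(BJ)/def2-SVP in the gas phase and the energies are given in electronic energy with zero-point energy, unless something else is named; a barrier is counted from the separated molecules. For the level used on the geometry, the calculation has a barrier of 6.2 kcal/mol in electronic energy above the separated molecules at B3LYP-D3(BJ)/def2-SVP in the gas phase. The main figure is a barrier of 20.5 kcal/mol in electronic energy with zero-point energy above the separated molecules at M06-2X/def2-TZVP//B3LYP-D3(BJ)/def2-SVP in the gas phase. The blind forecast of 17.0 kcal/mol for the barrier in electronic energy with zero-point energy above the separated molecules at M06-2X/def2-TZVP//B3LYP-D3(BJ)/def2-SVP in the gas phase was 3.5 kcal/mol too low. For the whole step, the calculation arrives at a reaction energy in electronic energy with zero-point energy between the separate, relaxed molecules of the two sides at M06-2X/def2-TZVP//B3LYP-D3(BJ)/def2-SVP in the gas phase that comes to -69.6 kcal/mol.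

What does it cost to bend each molecule into its saddle-point shape? The electronic distortion energy of partner B at B3LYP-D3(BJ)/def2-SVP in the gas phase, 24.0 kcal/mol, is larger than that of partner A, 1.7 kcal/mol. Against that stands an electronic interaction energy of -19.4 kcal/mol between the two distorted partners at the transition state at B3LYP-D3(BJ)/def2-SVP in the gas phase. On the orbital side, the gap from the HOMO of partner A to the LUMO of partner B at B3LYP-D3(BJ)/def2-SVP, 4.5 eV, is smaller than the gap from the HOMO of partner B to the LUMO of partner A at B3LYP-D3(BJ)/def2-SVP, 7.8 eV.

Now the bonds at the saddle point. The optimised structure has an S2-O3 distance of 2.09 Å at the transition state. The forecast of 2.00 Å for S2-O3 was 0.09 Å too short, which counts as a hit. For the hydrogen, the start is an O3-H3 distance of 0.99 Å at the reactant end of the path, and next comes an O3-H3 distance of 1.01 Å at the transition state. The forecast of 1.08 Å for O3-H3 was 0.07 Å too long, which counts as a hit. The peroxide link has an O3-O9 distance of 1.43 Å at the reactant end of the path, and next comes an O3-O9 distance of 1.80 Å at the transition state. On the acid side, the computed structure has an H3-O1 distance of 1.63 Å.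

What about the electrons? The bond orders are of Wiberg's kind, in the IAO basis and the charges are IAO charges, at B3LYP-D3(BJ)/def2-SVP. Partner A has given up 0.42 e of charge at the transition state, and partner B has taken up 0.42 e of charge at the transition state. On sulfur the calculation has S2 with a charge of 1.07 e at the reactant end of the path, and next comes S2 with a charge of 1.32 e at the transition state. The bond order of O3-O9 at the transition state, 0.51, is smaller than that of O3-H3, 0.71, and the bond order of H3-O1 at the transition state, 0.15, is smaller than that of S2-O3, 0.35.

How far have the four bonds come? O3-O9 has made 48% of its change in bond order at the transition state, and S2-O3 has made 32% of its change in bond order. H3-O1 has made 12% of its change in bond order, and O3-H3 has made 8% of its change in bond order. The four forming and breaking bonds have made 25% of their change in bond order on average. The blind forecast that the transition state would be central does not hold: the saddle point is early. On the same geometries the more reliable ωB97M-V/def2-TZVP puts this step's barrier 3.3 kcal/mol lower than M06-2X/def2-TZVP does.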